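`C1COC([CH2:5]/[CH:4]=[CH:3]\[CH:6]=[CH2:1])O1`

I start with the bonds. H5-C5 breaks and H5-C1 forms. That is the whole of the making and breaking. The starting molecule is `C1COC([CH2:5]/[CH:4]=[CH:3]\[CH:6]=[CH2:1])O1`. C5 is the methylene carbon next to the dioxolane ring, and it carries H5. From C5 the chain runs through C4, C3 and C6 out to C1, the terminal methylene end. H5 leaves one end of this chain and lands on the other.

Now the carbons in between. C5-C4 rises to a double bond. C4-C3 drops to a single bond. C3-C6 rises to a double bond. C6-C1 drops to a single bond. The product is `C1COC(/[CH:5]=[CH:4]\[CH:3]=[CH:6]/[CH3:1])O1`, with C1 now a methyl group and the diene shifted toward the dioxolane ring. I take that as settled and move on.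

How high is the saddle point for this hydrogen shift? What does the product cost against the reactant? And how far apart do the numbers of the other levels stand? I need a convention before any energy: energies are given in electronic energy at B3LYP-D3(BJ)/def2-SVP in the gas phase, unless something else is named, and a barrier is counted from the reactant at its lowest located minimum.

For the geometry's own level, the calculation finds a 37.5 kcal/mol barrier in electronic energy above the reactant at its lowest located minimum at B3LYP-D3(BJ)/def2-SVP in the gas phase. Across the step it has a reaction energy of 1.5 kcal/mol in electronic energy between the separate, relaxed molecules of the two sides at B3LYP-D3(BJ)/def2-SVP in the gas phase.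

Next I go through the single points, name by name. I begin with the two levels that share one functional. Here the step has a 40.0 kcal/mol barrier in electronic energy above the reactant at its lowest located minimum at M06-2X/6-31G(d)//B3LYP-D3(BJ)/def2-SVP in the gas phase. As for the shift, set against B3LYP-D3(BJ)/def2-SVP, M06-2X/6-31G(d)//B3LYP-D3(BJ)/def2-SVP raises the barrier, counted from the reactant at its lowest located minimum, by 2.5 kcal/mol, both in electronic energy in the gas phase. With the other basis set I get a 41.0 kcal/mol barrier in electronic energy above the reactant at its lowest located minimum at M06-2X/def2-TZVP//B3LYP-D3(BJ)/def2-SVP in the gas phase. In this case, set against B3LYP-D3(BJ)/def2-SVP, M06-2X/def2-TZVP//B3LYP-D3(BJ)/def2-SVP raises the barrier, counted from the reactant at its lowest located minimum, by 3.5 kcal/mol, both in electronic energy in the gas phase.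

Then the next pair of names. Set against B3LYP-D3(BJ)/def2-SVP, ωB97X-D/6-311+G(d,p)//B3LYP-D3(BJ)/def2-SVP raises the barrier, counted from the reactant at its lowest located minimum, by 3.3 kcal/mol, both in electronic energy in the gas phase. Set against B3LYP-D3(BJ)/def2-SVP, ωB97X-D/def2-TZVP//B3LYP-D3(BJ)/def2-SVP raises the barrier, counted from the reactant at its lowest located minimum, by 3.7 kcal/mol, both in electronic energy in the gas phase.

One level remains. It yields a 36.8 kcal/mol barrier in electronic energy above the reactant at its lowest located minimum at PBE0-D3(BJ)/def2-TZVP//B3LYP-D3(BJ)/def2-SVP in the gas phase. Set against B3LYP-D3(BJ)/def2-SVP, PBE0-D3(BJ)/def2-TZVP//B3LYP-D3(BJ)/def2-SVP moves the barrier, counted from the reactant at its lowest located minimum, by 0.7 kcal/mol, which counts as about the same, both in electronic energy in the gas phase.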